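Start with the groups on the reacting atoms, as drawn: `Fc1ccccc1[C:4]#[N+:3][CH-:6]/[CH:9]=[CH:8]\[CH3:5]>>Fc1ccccc1/[CH:4]=[N:3]/[CH:6]=[CH:9]\[CH:8]=[CH2:5]`. The step drawn here, read from left to right, is a [1,6] shift of hydrogen from a methyl group, cis to the dipole on the far carbon of the vinyl group, to the nitrile carbon of a C-vinyl nitrile ylide, giving a 2-azatriene. What do you find at the two ends of the shift? C5 is a methyl carbon, bonded to C8 of the alkene, and H5 is one of its three hydrogens. C4 is the nitrile carbon: it bears a phenyl ring with a fluorine ortho to C4, and it is triply bonded to N3, which carries the formal positive charge. Next to N3 stands C6, with one hydrogen and the formal negative charge, bonded to C9, the other alkene carbon. Which bonds change? H5-C5 breaks and H5-C4 forms. C5-C8 rises to a double bond, C9-C6 rises to a double bond, and C8-C9 drops to a single bond. What is new in the product? C4 bears the former H5 and a double bond to N3, C5 is a methylene end, and both formal charges are gone. Both barriers count from the reactant at its lowest located minimum, at B3LYP-D3(BJ)/def2-SVP in the gas phase, with geometries and harmonic frequencies of that level; in this class one molecule passes through the saddle point. At absolute zero the vibrations still hold energy, the zero-point energy; its change up to the saddle point corrects the electronic barrier. With zero-point energy the barrier of this step reads 9.6 kcal/mol, in electronic energy 11.6 kcal/mol: they differ by the correction, -2.0 kcal/mol. Four in five corrections among 166 counted steps of this class fall between -2.5 kcal/mol and -2.0 kcal/mol; the median is -2.2 kcal/mol; the step told here lies at the upper end of that range. With only the electronic barrier of a further step in hand: take off 2.2 kcal/mol, keep 0.3 kcal/mol as margin; at least four of five counted steps lay inside. Tried on this step: 11.6 kcal/mol with 2.2 kcal/mol taken off comes to 9.4 kcal/mol; the calculation gives 9.6 kcal/mol: 0.2 kcal/mol off, inside the margin.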